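`[CH3:7][OH:4].C1CC([C:8](C2CC2)=[O:5])C1>>[CH2:7]=[O:4].C1CC([C@H:8](C2CC2)[OH:5])C1`

`[CH3:7][OH:4].Fc1ccc([C:8](C2CC2)=[O:5])cc1>>[CH2:7]=[O:4].Fc1ccc([C@H:8](C2CC2)[OH:5])cc1`

The two reactions shown share their class: either one, taken from left to right as drawn, is an uncatalysed transfer of two hydrogens from an alcohol to a carbonyl group.

The cyclobutyl member and the 4-fluorophenyl member share methanol on the left-hand side and formaldehyde on the right-hand side. In each, the second left-hand partner is a ketone whose carbonyl carbon C8 bears a cyclopropyl ring and is doubly bonded to O5. On the right-hand side a secondary alcohol stands in its place, with four different substituents on C8. Two bonds are new on the right-hand side, H7-C8 and H4-O5, and two of the left-hand side are gone, H7-C7 and O4-H4. C7-O4 rises to a double bond, and C8-O5 drops to a single bond. The one group that is changed is the remaining substituent on C8: a cyclobutyl ring in the cyclobutyl member, a 4-fluorophenyl ring in the 4-fluorophenyl member. On both sides of each reaction this group is bonded through a ring carbon directly to C8, an atom whose bonds change. In the 4-fluorophenyl member the fluorine stands on the ring carbon opposite the one bonded to C8.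

Both reaction energies are defined alike: the difference between the separate, relaxed molecules of the two sides, with the left-hand side subtracted; a difference of 1.0 kcal/mol or less is too close to call; above that, the lower reaction energy is the more negative or less positive one; the same structures, optimised at B3LYP-D3(BJ)/def2-SVP, are used for both kinds of energy, and the harmonic frequencies come from that level; the four reaction energies are computed at B3LYP-D3(BJ)/def2-SVP for the gas phase; in the zero-point-corrected energy each molecule's electronic energy is raised by the zero-point energy of its harmonic vibrations.

In electronic energy the reaction energy of the cyclobutyl member is 12.3 kcal/mol and that of the 4-fluorophenyl member 14.1 kcal/mol; the difference comes to 1.8 kcal/mol, and the lower value belongs to the cyclobutyl member.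

Taken in the zero-point-corrected energy, the reaction energy is 11.5 kcal/mol in the cyclobutyl member's case and 13.0 kcal/mol in the 4-fluorophenyl member's: a difference of 1.5 kcal/mol, and the cyclobutyl member lies lower.

The difference, the 4-fluorophenyl member's reaction energy less the cyclobutyl member's, is what a formal exchange would cost or give: the 4-fluorophenyl member's reaction forwards together with the cyclobutyl member's backwards.

The cyclobutyl member's reaction energy shifts by -0.8 kcal/mol between electronic energy and the zero-point-corrected energy; the 4-fluorophenyl member's shifts by -1.1 kcal/mol; the difference reads +1.8 kcal/mol in electronic energy and +1.5 kcal/mol in the zero-point-corrected energy and so changes by 0.3 kcal/mol.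

From 215 reactions of this class 242 pairs were formed and counted: the median shift of a reaction energy is 0.3 kcal/mol in size, the median change of a difference 0.2 kcal/mol; eight in ten differences change by 0.4 kcal/mol or less; ranking is possible in electronic energy for 153 pairs: in the zero-point-corrected energy the ranking comes out the same in 145, opposite in none, too close to call in 8; this pair is part of that count.

On a further pair from this class, the difference in electronic energy serves as the estimate in the zero-point-corrected energy, to within 0.4 kcal/mol eight times out of ten; the lower member stays the lower in 145 of 153 pairs that can be ranked; one reaction energy alone shifts by 0.3 kcal/mol in the median, more than the 0.2 kcal/mol of a difference but short of double; the counts compare one setting with the other and give no verdict on the harmonic treatment.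

In this pair the difference changes by 0.3 kcal/mol, within the rule's 0.4 kcal/mol; in electronic energy as in the zero-point-corrected energy, the lower reaction energy belongs to the cyclobutyl member.

How often such an estimate holds was counted on some computed cases of the class; for further cases it may hold less often.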